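The question is what each molecule in the step `C[S@@H+:6][Si-:9](c1ccc(Br)cc1)c1ccc(Br)cc1>>C[S:6][SiH:9](c1ccc(Br)cc1)c1ccc(Br)cc1` is, and which bonds between named atoms are new on the product side and which are gone.

On the reactant side, S6 bears a methyl group and the hydrogen H6, and it carries a formal positive charge. Bonded to it is Si9, which bears two aryl groups, each a phenyl ring with a bromine atom para to silicon, and which carries a formal negative charge. As drawn, from left to right, this step is a shift of a hydrogen from sulfur to silicon in the Lewis adduct of a silylene with a single thiol molecule, the second half of the insertion into the S-H bond, computed in the gas phase.

The reactant is one molecule with opposite formal charges on two neighbouring atoms: methanethiol is its thiol part, and bis(para-bromophenyl)silylene is its silylene part. The product is also one molecule, a diarylsilane whose silicon holds a methylthio group, and it has formal charges on none of its atoms.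

Two bonds change as drawn, and one hydrogen, H6, changes its partner. On the product side, Si9-H6 is the new bond, and it gives the silicon the one hydrogen that it holds in the product. S6-H6 breaks, and the sulfur of the product holds hydrogen on neither of its bonds. Counting bonded neighbours, Si9 has three on the reactant side and four on the product side, while S6 has three on the reactant side and two on the product side. H6 is the one hydrogen on either reacting atom, on both sides of the arrow.

The class is one in which one molecule becomes another; each reaction energy is the difference between the reactant and the product, each at its lowest located minimum: what the product side has, less what the reactant side has; the level is B3LYP-D3(BJ)/def2-SVP in the gas phase, for geometries and harmonic frequencies too. This step's reaction energy is -46.9 kcal/mol in electronic energy and -46.5 kcal/mol with zero-point energy: a correction of +0.4 kcal/mol. Zero-point energy is what vibrations hold even at absolute zero, and the correction is its change from the reactant side to the product side; no molecule is gained or lost here, so the correction reflects stiffer or softer vibrations, not more or fewer of them. Taking every class together, over 17,607 computed steps in which one molecule becomes another, none larger than 26 non-hydrogen atoms, the corrections centre on a median of 0.0 kcal/mol, with four in five between -0.9 kcal/mol and +1.9 kcal/mol; without a class to go by, the rule by the count of molecules gives the estimate: the electronic reaction energy itself, with a margin of 1.9 kcal/mol. +0.8 kcal/mol is the median correction of 141 counted steps of this one class; four in five of them lie from +0.7 kcal/mol to +1.0 kcal/mol; the step told here stands under that range. The class's rule gives a further step's reaction energy with zero-point energy as its electronic reaction energy plus 0.8 kcal/mol, and its margin is 0.2 kcal/mol (how far that range reaches from its median: at least four in five of the counted steps stay within that margin); neither margin says how accurate a reaction energy is at this level: each measures the spread of the correction. On this step the rule by the count of molecules adds nothing: -46.9 kcal/mol against -46.5 kcal/mol computed, 0.4 kcal/mol apart, inside the count's margin of 1.9 kcal/mol. The class's rule on this step: -46.9 kcal/mol plus 0.8 kcal/mol gives -46.1 kcal/mol, which lies 0.4 kcal/mol from the computed -46.5 kcal/mol, outside the class's margin of 0.2 kcal/mol; of the two rules neither lands nearer.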